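We put the step on the board: `[Rh+2:2]<-1<-2<-3<-4(<-[n:6]5c(-c6[cH:5]ccs6)nc(c6c5scc6-c5cccs5)NN)([O:4]C(=[O:1])C(C)(C)C)<-[cH]5[cH]1[cH]2[cH-]3[cH]45>>[Rh+2:2]<-1<-2<-3<-45(<-[O:4]=C(C(C)(C)C)[OH:1])(<-[n:6]6c7c(c(-c8cccs8)cs7)c(NN)nc6-c6[c:5]5ccs6)<-[cH]5[cH]4[cH]1[cH]2[cH-]53` Arrows mark atoms through which ligands lend electrons to the metal, and arrows from neighbouring carbons stand for one side-on hold. Both geometries and energies were computed with a neural network potential, OrbMol v2. We walk in from the outer thienyl ring, which sits on a thiophene ring fused to a pyrimidine. That pyrimidine carries a hydrazinyl group on one carbon and, on the carbon between its nitrogens, a second thienyl ring whose carbon C5 holds H5. N6 of the pyrimidine reaches Rh2, and with that we stand at the metal. In the starting complex Rh2 bears cyclopentadienyl and pivalate. The pivalate holds on through O4, and O1 stands free. The drawing leaves it out, but at the start C5 is in contact with Rh2. The step is a carbon-hydrogen cleavage at rhodium in which a bound carboxylate takes the hydrogen. As drawn, Rh2-C5 and H5-O1 form, and C5-H5 breaks. Counting from Rh2 through N6 and the carbons to C5, we get a five-membered ring in the product. Opening the carboxylate chelate comes before this step and is not in the barrier. The complex is a cation with one charge, treated without a counterion.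

The forecaster saw the kind of step, the drawing and a short note on the start, and no number. It took Rh2 for a cationic, electron-poor centre under an unsubstituted cyclopentadienyl ring, a weaker donor than a permethylated ring, and reasoned that the metal stayed strongly electrophilic and kept its side-on contact with C5 firm, while the ring nitrogen held the thienyl carbon in place to close a five-membered metallacycle with little reorganisation. It read the pivalate as a six-membered relay, with O1 free and basic, pulling H5 while Rh2 accepted C5, and it counted the electron-rich thiophene carbon and its fairly acidic hydrogen as help to both halves. Starting from a pre-organised complex, it judged the barrier modest, the main costs being the stretch of C5-H5 and some strain in the rigid fused chelate, with the hydrazinyl group remote. It expected a slightly exothermic step, a strong metal-carbon bond replacing the carbon-hydrogen bond and the cation stabilising the neutral acid held through O4. For the saddle point it pictured Rh2-C5 nearly formed and H5 roughly shared.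

Now we turn to the calculation and ask where the metal stands at the top of the climb. At the saddle point Rh2-C5 reads 2.20 Å; it is 2.48 Å in the reactant form and 2.03 Å in the product form. The guess of 2.17 Å for Rh2-C5 in the transition structure proved 0.03 Å too short. And how far has the hydrogen travelled? In the reactant form C5-H5 is 1.08 Å, at the transition state 1.28 Å. For C5-H5 at the transition state the guess was 1.33 Å, 0.05 Å too long. At the transition state H5-O1 is 1.38 Å, in the product form 0.98 Å. What does the carboxylate do on the metal meanwhile? Rh2-O4 goes from 2.02 Å through 2.06 Å in the transition state to 2.14 Å. We sketch the angles beside these distances. The angle C5-H5-O1 measures 166° at the saddle point. The angle N6-Rh2-C5 is 78° at the saddle point and 78° in the product form; the angle O4-Rh2-C5 is 100° at the saddle.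

That leaves the energies, and we write their pedigree on the board first. OrbMol v2 approximates ωB97M-V/def2-TZVPD, and a small network trained at that level on similar steps corrected the electronic energies. Electronic energies hold no zero-point energy, while a hydrogen moves in this step. Counting starts at the first minimum, in gas-phase electronic energy. The calculation finds a 6.2 kcal/mol barrier. The path was traced from one starting conformer. The forecast of 10.0 kcal/mol for the barrier proved 3.8 kcal/mol too high. The step ends 14.0 kcal/mol below its start. On end minus start the forecaster named -4.0 kcal/mol, which is 10.0 kcal/mol too high.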